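`[CuH:3]<-1(<-[C:5]2N(c3c(C)cc(C)cc3C)CCN2c2c(C)cc(cc2C)C)<-[CH2:4]=[CH:2]1CSc1c2c(n(CC3CC3)nc2)ncn1`

Next to the metal Cu3 we find the hydrogen H3, the carbene carbon C5 and the alkene carbons C2 and C4, all in one drawing: `[CuH:3]<-1(<-[C:5]2N(c3c(C)cc(C)cc3C)CCN2c2c(C)cc(cc2C)C)<-[CH2:4]=[CH:2]1CSc1c2c(n(CC3CC3)nc2)ncn1>>[Cu:3](<-[C:5]1N(c2c(cc(C)cc2C)C)CCN1c1c(C)cc(C)cc1C)[C@H:2](CSc1c2c(ncn1)n(nc2)CC1CC1)[CH3:4]`. The ligands on Cu3 at the start include a dimesityl imidazolidinylidene carbene. The carbon C5 sits between the nitrogens of a saturated ring. The alkene carbon C2 carries a thioether arm that ends in a pyrazolopyrimidine, and a cyclopropylmethyl group sits on a pyrazole nitrogen of that ring system. In the end structure, Cu3 holds C2 and C5, C4 has become a methyl carbon, and C2 is a stereocentre. The change drawn is an insertion of an alkene into a copper-hydrogen bond that leaves copper on the inner carbon. Now we put our questions on the board. Which alkene carbon takes H3, and what lets go of the metal? By the drawing, C4-H3 forms while Cu3-H3 and Cu3-C4 break. What about the other way round for the alkene? The direction of addition was set by the drawing and not found by the calculation, and the direction with Cu3 on C4 is not told here. Does any other part of the molecule enter our story? No other reactive group of the molecule was tried. OrbMol v2 (a neural network potential) supplied the energies and structures; OrbMol v2 was fitted to ωB97M-V/def2-TZVPD; a small network trained at this level on like steps corrected geometries and energies alike. All three points were computed with paired spins, as a singlet. Where is H3 when we stop at the saddle point? At the start Cu3-H3 is 1.57 Å, at the saddle point 1.60 Å, and C4-H3 is 1.59 Å at the transition state. What does the metal do with C4 on the way there? Cu3-C4 passes from 2.03 Å at the start to 2.01 Å in the transition structure. What happens to the alkene bond, and how far is C5 from the metal? C2-C4 is 1.38 Å at the start and 1.45 Å in the transition state, and Cu3-C5 reads 1.90 Å at the transition state. Can we write the same list for the end? No bond lengths are given for the end, as too few were checked. We turn now to the energy profile and ask what the step costs and what it returns. The scale is gas-phase electronic energy, from the first minimum. On our board the profile opens with a climb of 16.4 kcal/mol to the saddle point. The path was followed from one initial conformer. The second minimum sits 17.9 kcal/mol below the first, and that leaves 34.3 kcal/mol for the reverse step. Electronic energies hold no zero-point energy, and a hydrogen moves in this step.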